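At the transition state of the step below, which new bond is the shorter? The reaction as drawn is `O=C(Nc1cc(-c2n3c(c(cn3)C(=O)c3sccc3)ncc2)ccc1)CC[C:2]#[CH:3].[N-:1]=[N+:7]=[N:5]Cc1ccc(cc1)F>>s1cccc1C(=O)c1cnn2c1nccc2-c1cccc(NC(=O)CC[c:2]2[n:5]([n:7][n:1][cH:3]2)Cc2ccc(F)cc2)c1`. Read left to right, the step is a cycloaddition of an azide to a terminal alkyne that gives the 1,5-triazole.

Reading the labels, the terminal alkyne carbon C3 bears a hydrogen, and C2 bears a chain of two methylene groups that runs to the amide carbonyl. In the azide, N5 carries the fluorobenzyl group, N7 is the central nitrogen and N1 the terminal one. Two bonds form, C3-N1 and C2-N5. The product holds a new five-membered ring, with the fluorobenzyl group and the chain on adjacent ring atoms. The part of the substrate beyond the amide nitrogen is drawn unchanged on both sides.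

In the questions that come, charges and Wiberg bond orders were computed with GFN2-xTB. Do the two alkyne carbons bond to the azide to the same extent at the saddle point? How far have C3-C2, a triple bond as drawn in the substrate, and N7-N1, a double bond as drawn in the azide, moved from what is drawn? And which partner gives up charge? The structures and energies were computed with a neural network potential named OrbMol v2. The potential aims to copy ωB97M-V with def2-TZVPD. A small network taught on like steps at the potential's target DFT level corrected geometries and energies alike.

C2-N5 at the saddle, 2.27 Å, is longer than C3-N1, 2.00 Å. The forming bonds carry a bond order of 0.35 for C3-N1 at the transition state and a bond order of 0.20 for C2-N5. The two bonds drawn as multiple stand at a bond order of 2.55 for C3-C2 and a bond order of 2.02 for N7-N1. As for the charge, the substrate has given up electron density at the transition state, and the fluorobenzyl azide has taken up electron density at the transition state. Turning to the product, the new ring has C3-N1 measuring 1.36 Å in the path's last minimum and C2-N5 measuring 1.36 Å at the path's product end.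

How high is the barrier, and where does the step end? For the energies, the measure is gas-phase electronic energy, from the complex of the two partners. The step has a barrier of 28.1 kcal/mol. For the step as a whole, the computation returns a -63.5 kcal/mol reaction energy from one end of the path to the other. The start is one located arrangement of the partners, in one conformer, which need not be the lowest.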